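At the reactant end there are two molecules, and a sceptic takes from them only what the drawing shows. The reaction as drawn is `Br[C:7]#[N+:8][O-:2].CCN(C)[C:9]#[N:1]>>CCN(C)[c:9]1[o:2][n:8][c:7](Br)[n:1]1`. One molecule, `Br[C:7]#[N+:8][O-:2]`, has bromine on C7; C7 is triple-bonded to N8, and N8, with a formal positive charge, is joined to O2, with a formal negative charge. The other, `CCN(C)[C:9]#[N:1]`, has a nitrogen that carries an ethyl and a methyl group and is joined to C9; C9 is triple-bonded to N1. As drawn, from left to right, this step is a 1,3-dipolar cycloaddition of a nitrile oxide to a nitrile.

The right-hand side, `CCN(C)[c:9]1[o:2][n:8][c:7](Br)[n:1]1`, holds a five-membered ring. Going round that ring, O2 is joined to C9 and N8, N8 to C7, C7 to N1, and N1 back to C9. Bromine stays on C7, and the nitrogen with its ethyl and methyl groups stays on C9. Two bonds must form, then: C7-N1 and O2-C9. The drawing names them and says nothing on their timing or on the height of any barrier.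

Numbers are needed from here on, and they carry conventions. In what comes, the level is B3LYP-D3(BJ)/def2-SVP in the gas phase and the energies are given in electronic energy, unless something else is named; a barrier is counted from the complex of the two partners. Likewise, the bond orders are of Wiberg's kind, in the IAO basis.

How long are C7-N1 and O2-C9 near the start of the stretch, and where does the energy stand? 3% into the stretch of the path in which the bonds change, the electronic energy at B3LYP-D3(BJ)/def2-SVP in the gas phase stands at 11.9 kcal/mol above the complex of the two partners; C7-N1 is 2.32 Å long (bond order 0.09), O2-C9 is 2.64 Å long (0.05).

Where on the path is the transition state? The transition state comes at 23% of the stretch of the path in which the bonds change. At the transition state, the reacting atoms C7, N8, O2, C9 and N1 form a ring of five atoms. How high does it stand? The calculation gives a 15.6 kcal/mol barrier in electronic energy above the complex of the two partners at B3LYP-D3(BJ)/def2-SVP in the gas phase. Beside it stands a 17.3 kcal/mol barrier in electronic energy above the complex of the two partners at ωB97M-V/def2-TZVP//B3LYP-D3(BJ)/def2-SVP in the gas phase. The path runs in one stage.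

Do C7-N1 and O2-C9 change together, or one after the other? Along the path C7-N1 changes before O2-C9. At what point of the stretch has each of them reached the midpoint of its change? C7-N1 is half changed at 40% of the stretch of the path in which the bonds change, and O2-C9 is half changed at 65% of that stretch.

What stands at C7-N1 and O2-C9 toward the close of the stretch? 97% into the stretch of the path in which the bonds change, the electronic energy at B3LYP-D3(BJ)/def2-SVP in the gas phase stands at 47.2 kcal/mol below the complex of the two partners; C7-N1 is 1.39 Å long (bond order 1.21), O2-C9 is 1.48 Å long (0.99). At 97% of that stretch the path is not yet at its end: the energy there lies 14.8 kcal/mol above the minimum at the product end of the path. The step as a whole has a -62.0 kcal/mol reaction energy in electronic energy between the minima at the two ends of the path at B3LYP-D3(BJ)/def2-SVP in the gas phase.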